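`[NH:5]=[NH:2].Brc1ccc(C[C:9]#[CH:7])cc1`

Four bonds to hydrogen change in this reaction: H5-C7 and H2-C9 form, while H5-N5 and N2-H2 break, all in the same step. Alongside them, N5-N2 goes from a double bond to a triple bond, and C7-C9 goes from a triple bond to a double bond. The nitrogen reactant is diimide, `[NH:5]=[NH:2]`. It consists of two nitrogen atoms, N5 and N2, joined by a double bond, with H5 on N5 and H2 on N2, and it holds no other atom. The carbon reactant is `Brc1ccc(C[C:9]#[CH:7])cc1`, which has a triple bond at the end of a three-carbon chain. C7 is the outer carbon of that triple bond and carries one hydrogen of its own, with no other group on it. C9 is the inner carbon and carries a methylene group. This methylene group links the chain to a benzene ring, and the ring bears a bromine atom at the position opposite the chain. The methylene group therefore stands directly on a reacting atom, whereas the ring is attached one bond away from C9, and the bromine atom sits on the far side of the ring. The organic product is the alkene `[CH2:7]=[CH:9]Cc1ccc(Br)cc1`. In it, C7 has become a methylene end that carries its original hydrogen and the former H5. C9 carries the former H2 and keeps the methylene group, which still links it to the ring. The ring and its bromine atom appear in the product as they were drawn in the reactant. The nitrogen atoms leave as dinitrogen, `N#N`, which bears no hydrogen.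

A card of this reaction's class is counted over 43 reactions that we have computed ourselves, each with a path that joins its two ends; each is, as drawn, a diimide reduction of an alkyne; all of them pair diimide in its cis form with ethyne or another terminal alkyne. A barrier counts from the separated molecules; all energies are electronic, at ωB97M-V/def2-TZVP//B3LYP-D3(BJ)/def2-SVP in the gas phase. On the card the middle eight tenths of the barriers run from 2.1 kcal/mol to 3.9 kcal/mol, around a median of 3.4 kcal/mol. With each member left out in turn, the median of the others misses its barrier by 0.6 kcal/mol on the mean and comes within two kcal/mol for 95% of them. For this reaction the estimate, the median of the other members, is 3.4 kcal/mol. Calculated, the barrier is 3.7 kcal/mol. That lies inside the span of the card's middle eight tenths. The estimate missed by 0.3 kcal/mol, too low; that is about as large as the card's mean error of 0.6 kcal/mol. At the saddle point, for H5-C7 the card's middle eight tenths run from 1.67 Å to 1.75 Å, the card's estimate is 1.72 Å, the calculated length 1.72 Å; for H2-C9 the card's middle eight tenths run from 1.72 Å to 1.78 Å, the card's estimate is 1.75 Å, the calculated length 1.74 Å; for H5-N5 the card's middle eight tenths run from 1.11 Å to 1.13 Å, the card's estimate is 1.11 Å, the calculated length 1.12 Å; for N2-H2 the card's middle eight tenths run from 1.10 Å to 1.11 Å, the card's estimate is 1.11 Å, the calculated length 1.11 Å. Judged by how far the bond changes have come, the transition state is early.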